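`C[C@@]1(c2ccccc2)C[C@@H:5]2[C:1](=O)[O:8][C@H:9]1[CH:3]=[CH:7]2>>O=[C:1]=[O:8].C[C@@]1(c2ccccc2)C[CH:5]=[CH:7][CH:3]=[CH:9]1`

`CC(C)[C@@]1(C)C[C@H:5]2[C:1](=O)[O:8][C@@H:9]1[CH:3]=[CH:7]2>>O=[C:1]=[O:8].CC(C)[C@@]1(C)C[CH:5]=[CH:7][CH:3]=[CH:9]1`

The two reactions shown share their class: either one, taken from left to right as drawn, is a retro-Diels-Alder loss of carbon dioxide from the bicyclic adduct of a 2-pyrone and an alkene.

The phenyl member carries a phenyl group where the isopropyl member carries an isopropyl group, and that is the single change between the two structures. On the left-hand side of each reaction stands one bicyclic molecule. Its bridgehead carbons are C5 and C9, and three bridges link them. The first is the ring ester: C1 is bonded to C5 and bears the carbonyl oxygen, and O8 joins C1 to C9. The second is the alkene, with C7 on C5 and C3 on C9. The third is a methylene group on C5 bonded to a quaternary carbon on C9. On the right-hand side of each reaction stand two molecules: carbon dioxide, which holds C1, O8 and the carbonyl oxygen, and a six-membered carbon ring with two double bonds.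

The bond changes are the same in both reactions. C5-C1 breaks and C9-O8 breaks. C5-C7 rises to a double bond, C3-C9 rises to a double bond and O8-C1 rises to a double bond, while C7-C3 drops to a single bond.

The changed group stands on the quaternary carbon, beside a methyl group. On the left-hand side, that carbon is bonded directly to C9, which places the group next to an atom whose bonds change, and the methylene group lies between that carbon and C5. On the right-hand side, the group keeps this place in the six-membered ring: its carbon is bonded to C9, which now has a double bond to C3, and the methylene group links it to C5, which now has a double bond to C7.

Neither kind of energy has structures of its own: structures and harmonic frequencies are those of B3LYP-D3(BJ)/def2-SVP; either member's reaction energy is a difference between the separate, relaxed molecules of the two sides: right-hand side less left-hand side; a difference of 1.0 kcal/mol or less is too close to call; above that, the lower reaction energy is the more negative or less positive one; the reaction energies compared come from the single level B3LYP-D3(BJ)/def2-SVP, for the gas phase; in the free energies the temperature is 298.15 K and each molecule is an ideal gas at 1 atm; where one molecule becomes two, vibration is traded for the free motion of a further molecule, and the entropy so gained puts the reaction energy in free energy below the electronic one.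

For the reaction energy in electronic energy the calculation returns -4.4 kcal/mol for the phenyl member and -3.2 kcal/mol for the isopropyl member: a difference of 1.2 kcal/mol, and the phenyl member lies lower.

The phenyl member has a reaction energy of -19.9 kcal/mol in free energy, the isopropyl member one of -18.9 kcal/mol; with a difference of 1.0 kcal/mol no lower member is named.

The isopropyl member's reaction energy less the phenyl member's equals the energy of an exchange on paper, in which the isopropyl member's reaction runs forwards and the phenyl member's backwards.

From electronic energy to free energy, -15.5 kcal/mol is the shift of the phenyl member's reaction energy and -15.7 kcal/mol that of the isopropyl member's; the difference was +1.2 kcal/mol and becomes +1.0 kcal/mol: a change of 0.2 kcal/mol.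

In this class, where 107 pairs of 109 reactions are counted, this change of the kind of energy shifts a reaction energy by 15.3 kcal/mol and the difference within a pair by 0.3 kcal/mol, median sizes; in eight pairs out of ten the difference changes by at most 0.8 kcal/mol; a lower member is named in electronic energy in 50 pairs; in free energy that member stays lower in 47, gives way in none, and the call is too close in 3; this pair is one of the pairs counted for the class.

If a pair is a new one of this class, the difference in electronic energy is kept as the estimate in free energy, with 0.8 kcal/mol either way covering eight cases out of ten; of the 50 ranked pairs the ranking survives in 47; a difference changes by 0.3 kcal/mol in the median, a reaction energy on its own shifts by 15.3 kcal/mol: at least twice as much; the accuracy of the harmonic treatment is not what these counts test.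

Carried over unchanged, this pair's difference would be off by 0.2 kcal/mol, within the 0.8 kcal/mol allowed; the ranking that can be given in electronic energy, with the phenyl member lower, is too close to call in free energy.

How often such an estimate holds was counted on some computed cases of the class; for further cases it may hold less often.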